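What happens at the atoms of this step, and what can I take from its computed barrier?

Start with the groups on the reacting atoms, as drawn here: `C/[N+:7]([CH2-:6])=[CH:8]/[C:3](C)=O.CC(C)[C:4]#[CH:1]>>CC(C)[C:4]1=[CH:1][C@@H:8]([C:3](C)=O)[N:7](C)[CH2:6]1`. The step drawn here, read from left to right, is a 1,3-dipolar cycloaddition of an azomethine ylide to an alkyne.

In the ylide, C6 is a methylene end with a formal negative charge. It is bonded to N7, which has a formal positive charge and carries a methyl group. N7 is double-bonded to C8, and C8 carries one hydrogen and an acetyl group, whose carbonyl carbon is C3. In the alkyne, C1 is the terminal carbon with its one hydrogen, and C4 carries an isopropyl group. Two bonds form, C8-C1 and C6-C4, which puts the methylene carbon on the isopropyl-bearing carbon and the acetyl-bearing carbon on the terminal one. C1-C4 drops to a double bond, and the double bond at N7 becomes a single bond. The product is a five-membered ring of C4, C1, C8, N7 and C6 with no formal charges, and C8 is a stereocentre in it.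

One level serves throughout, B3LYP-D3(BJ)/def2-SVP, and the energies are electronic; every barrier is taken from the separated molecules; a solvent model enters by single points alone, on the geometries optimised in the gas phase. This step's barrier is 4.1 kcal/mol in the gas phase and 6.7 kcal/mol in a conductor-like polarizable continuum model of acetonitrile, and the shift is +2.6 kcal/mol. Among the steps counted for the class, 142 in all, this change of medium moves the barrier by +2.6 kcal/mol in the median; +1.8 kcal/mol to +3.2 kcal/mol covers eight of ten steps; this step belongs to those counted and lies within that span. When a further step of the class is taken up, add 2.6 kcal/mol to its barrier in the gas phase to estimate the one in the conductor-like model of acetonitrile, the margin being 0.8 kcal/mol, the farthest that the span runs from its median; the margin is as wide as the shift scatters in the class and says nothing of a model's accuracy. For the step at hand, 4.1 kcal/mol plus 2.6 kcal/mol gives 6.7 kcal/mol, the very value computed in the conductor-like model of acetonitrile, to the tenth; with nothing added the gap would be 2.6 kcal/mol.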